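Where on its path does the saddle point of this step lie, and does that go with the rest of its class: `FC(F)(F)/[C:2]([CH:9]=[CH2:8])=[CH:6]\CCC/[CH:4]=[CH:3]/C(F)(F)F>>FC(F)(F)[C:2]1=[CH:9][CH2:8][C@H:3](C(F)(F)F)[C@H:4]2CCC[C@@H:6]12`?

Two bonds have to be made, C8-C3 and C6-C4, and no bond breaks outright. C8-C9 drops to a single bond, C2-C6 drops to a single bond, C3-C4 drops to a single bond, and C9-C2 rises to a double bond.

As drawn, from left to right, this step is an intramolecular Diels-Alder reaction.

Let us walk through the reactant slowly, atom by atom. It is one open chain, and both reacting parts belong to that one molecule. Begin at the methylene end: C8 carries two hydrogens and is double-bonded to C9, which carries one hydrogen. C9 is singly bonded to C2, and C2 is double-bonded to C6. These four carbons, C8, C9, C2 and C6, make up the diene. C2 carries a trifluoromethyl group, at an inner carbon of the diene, between C9 and C6. C6 carries one hydrogen and the tether, a chain of three methylene groups.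

At the other end of the tether stands C4, which carries one hydrogen and is double-bonded to C3. C3 carries one hydrogen and the second trifluoromethyl group. C4 and C3 make up the dienophile. The diene and the dienophile therefore each bear one trifluoromethyl group on a reacting atom, C2 and C3, and the tether links C6 to C4, the pair of carbons that bond to each other.

Now read the product the same way. The reactant holds three carbon-carbon double bonds, and the product holds one. That one joins C2 and C9, with C2 still bearing its trifluoromethyl group and C9 its hydrogen. C8 keeps its two hydrogens and is now bonded to C3, which still bears the second trifluoromethyl group. C3, C4 and C6 each carry one hydrogen and are drawn as stereocentres. The product is bicyclic: a six-membered ring shares one bond with a five-membered ring. The shared bond is C6-C4. The three methylene groups of the tether belong to the five-membered ring.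

A bond's progress is the share made of its change in Wiberg bond order from end to end of the path; the energies, electronic, in the gas phase, at B3LYP-D3(BJ)/def2-SVP, count from the minimum at the reactant end of the path. This step's barrier is 19.4 kcal/mol and its reaction energy -36.4 kcal/mol. At the saddle point C8-C3 measures 2.27 Å (bond order 0.34) and C6-C4 measures 2.29 Å (bond order 0.32). On the mean the two forming bonds have come 34% of their way at the saddle point; the 166 steps of its class computed alike show a median of 35%, eight of ten between 33% and 38%: this step lies at the lower edge of that span, within a point of its end. Halved at the median of their reaction energies, -36.3 kcal/mol, these steps show a median of 34% at the saddle points of the more downhill half and of 37% in the other half: in this class the bonds have come less far at the saddle points of the more downhill steps; this step is of the more downhill half. Its class beside two others computed alike, in the order of their median reaction energies; each gives that median and the median of how far the bonds have come at the saddle points: this step's class, 166 steps: -36.3 kcal/mol, 35%; a 1,3-dipolar cycloaddition of a sulfine (a thiocarbonyl oxide) to an alkene, 299 steps: -30.6 kcal/mol, 37%; a Nazarov cyclisation, 34 steps: -2.8 kcal/mol, 45%. Within 3 points of the median of this step's class: there lie eight of ten or more of its steps, and so much a next step of the class has to allow for; less far the more downhill that next step is. At the more reliable ωB97M-V/def2-TZVP the median reaction energy for the 1,3-dipolar cycloaddition of a sulfine to an alkene would be about -27 kcal/mol in place of -30.6 kcal/mol.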